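`CC(C)[C:4]([C:8](C)=[O:7])=[C:6]=[O:2].CO[C:9]#[CH:10]>>CO[c:9]1[c:6](=[O:2])[c:4](C(C)C)[c:8](C)[o:7][cH:10]1`

`C[C:8](=[O:7])[C:4](c1cccnc1)=[C:6]=[O:2].CO[C:9]#[CH:10]>>CO[c:9]1[c:6](=[O:2])[c:4](-c2cccnc2)[c:8](C)[o:7][cH:10]1`

The two reactions shown share their class: either one, taken from left to right as drawn, is a [4+2] cycloaddition of an alpha-oxoketene with an alkyne to a 4H-pyran-4-one.

The isopropyl member and the 3-pyridyl member use the same alkyne on the left-hand side, with a methoxy group on C9 and a hydrogen on C10. Its partner on that side is the alpha-oxoketene. There, C4 carries the ketene carbon C6, with O2 on it, and the acetyl carbon C8, with O7 and a methyl group on it. The right-hand side of each reaction is a single molecule, built on a six-membered ring of C4, C6, C9, C10, O7 and C8, with O2 as the ketone oxygen on C6.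

Reading the two sides against each other, two bonds form: O7-C10 and C6-C9. No link between two atoms is gone. C4-C6 drops to a single bond, O7-C8 drops to a single bond, and C8-C4 rises to a double bond. C10-C9 is drawn triple on the left and double on the right.

The one group that is changed stands on C4: an isopropyl group in the isopropyl member, a 3-pyridyl group in the 3-pyridyl member. On the left, C4 is an atom with changing bonds of its own, C4-C6 and C8-C4, and it is next to C6, which takes up a new bond. On the right, the group stands on the ring atom C4, between C6 and C8, with C8 separating it from O7.

Neither the kind of energy nor the level changes: each number is an electronic reaction energy at B3LYP-D3(BJ)/def2-SVP; both reaction energies are defined alike: the difference between the separate, relaxed molecules of the two sides, with the left-hand side subtracted; the structures of reactants and products were optimised once, in the gas phase, and both media use them; lower means more negative or less positive, and a lower member is named only where the two differ by more than 1.0 kcal/mol.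

In the gas phase, -66.0 kcal/mol is computed as the reaction energy of the isopropyl member, -68.1 kcal/mol as that of the 3-pyridyl member: a difference of 2.1 kcal/mol, and the 3-pyridyl member lies lower.

The isopropyl member's reaction energy in a conductor-like polarizable continuum model of toluene amounts to -65.7 kcal/mol, the 3-pyridyl member's to -68.1 kcal/mol; the difference comes to 2.4 kcal/mol, and the lower value belongs to the 3-pyridyl member.

The difference, the 3-pyridyl member's reaction energy less the isopropyl member's, is itself a reaction energy: that of a formal exchange, the 3-pyridyl member's reaction run forwards and the isopropyl member's run backwards.

As the medium changes, the isopropyl member's reaction energy shifts by +0.3 kcal/mol, the 3-pyridyl member's by 0.0 kcal/mol; the difference reads -2.1 kcal/mol in the gas phase and -2.4 kcal/mol in the conductor-like model of toluene and so changes by 0.3 kcal/mol.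

For 333 pairs from 229 reactions of the class, 0.2 kcal/mol is the median size of a difference's change, 0.6 kcal/mol that of a reaction energy's shift; in eight pairs out of ten the change is 0.5 kcal/mol or less; a lower member can be named in the gas phase in 217 pairs: in the conductor-like model of toluene the same member is lower in 207, the other in none, and the call is too close in 10; that count includes this pair.

For a pair of the class that was not counted, take the difference as it stands in the gas phase and use that value in the conductor-like model of toluene: eight pairs out of ten stay within 0.5 kcal/mol; of the 217 ranked pairs the ranking survives in 207; the 0.2 kcal/mol of a difference compares with 0.6 kcal/mol for a reaction energy on its own: at least double; agreement between the two settings is counted; the accuracy of the continuum model is a separate matter.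

Held against that rule, this pair's difference changes by 0.3 kcal/mol, within the rule's 0.5 kcal/mol; the ranking is the same both times: the 3-pyridyl member lies lower in the gas phase and in the conductor-like model of toluene.

How often such an estimate holds was counted on some computed cases of the class; for further cases it may hold less often.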